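`COC(=O)[CH:2]=[N+:9]=[N-:3].C[C:4]#[C:7]C=O`

We have two bonds to make in this step, C2-C4 and N3-C7: `COC(=O)[CH:2]=[N+:9]=[N-:3].C[C:4]#[C:7]C=O>>COC(=O)[C@@H:2]1[N:9]=[N:3][C:7](C=O)=[C:4]1C`. C2 carries the ester group and a hydrogen and is joined to N9, and N3 is the terminal nitrogen of the diazo unit. C4 carries the methyl group, C7 carries the aldehyde group, and a triple bond joins the two. In the same step, C2-N9 drops to a single bond, and C4-C7 drops to a double bond. The product as drawn has a five-membered ring of C2, N9, N3, C7 and C4. The step drawn here, read from left to right, is a 1,3-dipolar cycloaddition of a diazo compound to an alkyne.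

We locate the saddle point and the minima on both sides at B3LYP-D3(BJ)/def2-SVP, and at that saddle point the reacting atoms form a ring of five atoms. Every other level on our board is a single point on those optimised structures. How high is the barrier at the geometry's own level? How far does the number differ at each of the others? The setting, unless another is named: electronic energy, B3LYP-D3(BJ)/def2-SVP, the gas phase, with a barrier measured from the separated molecules.

Let us take the shifts before the barriers. Our opening entry is B3LYP-D3(BJ)/6-31G(d), with the same functional name and another basis set. In electronic energy in the gas phase, the change from B3LYP-D3(BJ)/def2-SVP to B3LYP-D3(BJ)/6-31G(d)//B3LYP-D3(BJ)/def2-SVP lowers the barrier, counted from the separated molecules, by 1.6 kcal/mol. Now we change both parts of the name and write down PBE0-D3(BJ)/def2-TZVP. In electronic energy in the gas phase, the change from B3LYP-D3(BJ)/def2-SVP to PBE0-D3(BJ)/def2-TZVP//B3LYP-D3(BJ)/def2-SVP raises the barrier, counted from the separated molecules, by 1.1 kcal/mol. The remaining entry is M06-2X/6-311+G(d,p). In electronic energy in the gas phase, the change from B3LYP-D3(BJ)/def2-SVP to M06-2X/6-311+G(d,p)//B3LYP-D3(BJ)/def2-SVP raises the barrier, counted from the separated molecules, by 3.7 kcal/mol.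

Now the barriers themselves, in the same order. The calculation assigns this saddle point a 13.2 kcal/mol barrier above the separated molecules, in electronic energy at B3LYP-D3(BJ)/def2-SVP in the gas phase. The first single point gives an 11.6 kcal/mol barrier above the separated molecules, in electronic energy at B3LYP-D3(BJ)/6-31G(d)//B3LYP-D3(BJ)/def2-SVP in the gas phase. The second entry on the board is a 14.3 kcal/mol barrier above the separated molecules, in electronic energy at PBE0-D3(BJ)/def2-TZVP//B3LYP-D3(BJ)/def2-SVP in the gas phase. The third entry is a 16.9 kcal/mol barrier above the separated molecules, in electronic energy at M06-2X/6-311+G(d,p)//B3LYP-D3(BJ)/def2-SVP in the gas phase.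

Let us turn to the other end of the path, where the product `COC(=O)[C@@H]1N=NC(C=O)=C1C` stands against the separate molecules `COC(=O)C=[N+]=[N-]` and `CC#CC=O`. How does the balance between the two sides read at each level? For the step we write down a -48.1 kcal/mol reaction energy between the separate, relaxed molecules of the two sides, in electronic energy at B3LYP-D3(BJ)/def2-SVP in the gas phase. Beneath it goes a -51.2 kcal/mol reaction energy between the separate, relaxed molecules of the two sides, in electronic energy at B3LYP-D3(BJ)/6-31G(d)//B3LYP-D3(BJ)/def2-SVP in the gas phase. The next line carries a -51.7 kcal/mol reaction energy between the separate, relaxed molecules of the two sides, in electronic energy at PBE0-D3(BJ)/def2-TZVP//B3LYP-D3(BJ)/def2-SVP in the gas phase. The board closes with a -47.4 kcal/mol reaction energy between the separate, relaxed molecules of the two sides, in electronic energy at M06-2X/6-311+G(d,p)//B3LYP-D3(BJ)/def2-SVP in the gas phase.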